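For the reaction of fluoroketene with an aldehyde that carries a dioxolane ring, how far have the bonds come at the saddle point, and where does that stand among steps of the same class?

The bonds in question stand in the labelled reaction `O=[C:8]=[CH:3]F.C1COC(C[CH:9]=[O:1])O1>>O=[C:8]1[C@@H:3](F)[C@@H:9](CC2OCCO2)[O:1]1`: C3-C9 is a new bond, C8-O1 is a new bond, C3-C8 drops to a single bond, and C9-O1 drops to a single bond. C3 stays joined to C8, and C9 stays joined to O1.

The step drawn here, read from left to right, is a [2+2] cycloaddition of a ketene with a carbonyl compound to a beta-lactone.

The ketene `O=[C:8]=[CH:3]F` has two carbons in its reacting unit. C8 is the central carbon, doubly bonded to C3 on one side and to an unlabelled oxygen on the other. C3 is the end carbon, and it bears a fluorine atom and a hydrogen atom.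

The aldehyde `[O:1]=[CH:9]CC1OCCO1` brings its carbonyl group, with C9 doubly bonded to O1. C9 bears a hydrogen atom and a methylene group. That methylene group leads on to the acetal carbon of the dioxolane ring. This ring has five atoms, three carbons and two oxygens, and both oxygens are bonded to the acetal carbon. Its bonds stay as drawn on both sides of the arrow.

The product `O=[C:8]1[O:1][C@H:9](CC2OCCO2)[C@@H:3]1F` holds a lactone ring of four atoms beside the dioxolane ring. Going round the lactone ring from the carbonyl carbon, the atoms are C8, C3, C9 and O1, and O1 closes back onto C8. C8 keeps its unlabelled oxygen as a carbonyl group and is now bonded to O1 as well. C3 keeps its fluorine and hydrogen atoms, stands next to the carbonyl carbon C8, and is now bonded to C9. C9 keeps its hydrogen atom and its methylene group, with the dioxolane ring beyond it, and is bonded to both C3 and O1. The fluorine-bearing carbon and the carbon with the side chain are thus neighbours in the ring, and both C3 and C9 are stereocentres as drawn. Of the new bonds, C3-C9 joins the end carbon of the ketene to the aldehyde carbon, and C8-O1 joins the central carbon of the ketene to the aldehyde oxygen.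

At B3LYP-D3(BJ)/def2-SVP in the gas phase: electronic energies, counted from the complex of the two partners; a bond's progress is the share made of its change in Wiberg bond order between the path's two ends.

This step's barrier is 16.8 kcal/mol and its reaction energy -37.8 kcal/mol.

At the saddle point C3-C9 measures 2.37 Å (bond order 0.23) and C8-O1 measures 1.86 Å (bond order 0.37).

29%: so far, on the mean, the two forming bonds have come at the saddle point; over 342 steps of the class, computed alike, the median is 34%, and the middle eight tenths run from 29% to 41%: this step lies at the lower edge of that span, within a point of its end.

Of these steps the half with a reaction energy of -30.7 kcal/mol or under has its saddle points at a median of 32%, the other half at 36%: 4 points apart, the more downhill half the less far along, but step by step the tie is weak (a correlation of +0.33 between reaction energy and progress; under +0.50): in this class the two halves do not part clearly; this step is of the more downhill half.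

Three classes computed alike, in the order of their median reaction energies, each with that median and with the median of how far the bonds have come at its saddle points: a 1,3-dipolar cycloaddition of a nitrile ylide to an alkene, 166 steps: -61.9 kcal/mol, 23%; this step's class, 342 steps: -30.7 kcal/mol, 34%; a Diels-Alder reaction of an azine with an alkene, 210 steps: -7.0 kcal/mol, 42%.

A next step of this step's class has 7 points to allow for around the class's median: eight of ten or more of its steps keep within that. At the more reliable ωB97M-V/def2-TZVP the median reaction energy for the 1,3-dipolar cycloaddition of a nitrile ylide to an alkene would be about -70 kcal/mol in place of -61.9 kcal/mol. At ωB97M-V/def2-TZVP the median reaction energy for the Diels-Alder reaction of an azine with an alkene would be about -13 kcal/mol in place of -7.0 kcal/mol.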